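Exam question: how high is the barrier of this step at each level of theory when the structures stay those of one optimisation, and what does each change of level do to it?

The ring in which the bonds change has five atoms at the saddle point of the step `C1CC1[C:2](C1CC1)=[S+:4][O-:3].FC(F)(F)[C:5]#[CH:1]>>FC(F)(F)[C:5]1=[CH:1][O:3][S:4][C:2]1(C1CC1)C1CC1`, running from C2 through S4, O3 and C1 to C5 and back to C2. On the left, `[O-:3][S+:4]=[C:2](C1CC1)C1CC1` has C2 carrying two cyclopropyl groups and a double bond to S4. S4 carries the formal positive charge and is joined to O3, which carries the formal negative charge. The partner `[CH:1]#[C:5]C(F)(F)F` has a triple bond between C5, which bears the trifluoromethyl group, and C1, which bears the hydrogen. Two bonds form, C2-C5 and O3-C1. C2-S4 drops to a single bond, and C5-C1 drops to a double bond. Both cyclopropyl groups stay on C2, the trifluoromethyl group stays on C5, and O3 and S4 stay joined in `FC(F)(F)C1=COSC1(C1CC1)C1CC1`. The step drawn here, read from left to right, is a 1,3-dipolar cycloaddition of a sulfine (a thiocarbonyl oxide) to an alkyne.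

The saddle point and the minima on both sides were optimised at B3LYP-D3(BJ)/def2-SVP in the gas phase, and every other level is a single point on those structures. The level is B3LYP-D3(BJ)/def2-SVP in the gas phase and the energies are given in electronic energy, unless something else is named; a barrier is counted from the separated molecules. What does the dispersion term do to the barrier of this step? What does each further level do to it? How high is the barrier at each level?

The dispersion term comes up for the answer straight away. At B3LYP-D3(BJ)/def2-SVP, in electronic energy, the D3(BJ) dispersion term lowers the barrier, counted from the separated molecules, by 9.1 kcal/mol. The next level keeps the basis set and changes the functional. In electronic energy in the gas phase, the change from B3LYP-D3(BJ)/def2-SVP to ωB97X-D/def2-SVP//B3LYP-D3(BJ)/def2-SVP raises the barrier, counted from the separated molecules, by 4.8 kcal/mol. The level after that keeps this functional and changes the basis set. In electronic energy in the gas phase, the change from B3LYP-D3(BJ)/def2-SVP to ωB97X-D/6-311+G(d,p)//B3LYP-D3(BJ)/def2-SVP raises the barrier, counted from the separated molecules, by 8.0 kcal/mol. The remaining level has a functional and a basis set of its own. In electronic energy in the gas phase, the change from B3LYP-D3(BJ)/def2-SVP to PBE0-D3(BJ)/def2-TZVP//B3LYP-D3(BJ)/def2-SVP raises the barrier, counted from the separated molecules, by 9.2 kcal/mol.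

Now the barriers themselves, in the same order. Passage through this saddle point costs a barrier in electronic energy above the separated molecules at B3LYP-D3(BJ)/def2-SVP in the gas phase that comes to 8.0 kcal/mol. The entry for the dispersion term's absence from the level is a barrier in electronic energy above the separated molecules at B3LYP/def2-SVP//B3LYP-D3(BJ)/def2-SVP in the gas phase that comes to 17.1 kcal/mol. The step then has a barrier in electronic energy above the separated molecules at ωB97X-D/def2-SVP//B3LYP-D3(BJ)/def2-SVP in the gas phase that comes to 12.8 kcal/mol. Next comes a barrier in electronic energy above the separated molecules at ωB97X-D/6-311+G(d,p)//B3LYP-D3(BJ)/def2-SVP in the gas phase that comes to 16.0 kcal/mol. The list closes with a barrier in electronic energy above the separated molecules at PBE0-D3(BJ)/def2-TZVP//B3LYP-D3(BJ)/def2-SVP in the gas phase that comes to 17.2 kcal/mol.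

Now the reaction energies, from the two molecules on the left to the single molecule on the right. The drawn step has a reaction energy of -67.3 kcal/mol in electronic energy between the separate, relaxed molecules of the two sides at B3LYP-D3(BJ)/def2-SVP in the gas phase. The calculation continues with a reaction energy of -57.9 kcal/mol in electronic energy between the separate, relaxed molecules of the two sides at B3LYP/def2-SVP//B3LYP-D3(BJ)/def2-SVP in the gas phase. The same two sides then carry a reaction energy of -72.7 kcal/mol in electronic energy between the separate, relaxed molecules of the two sides at ωB97X-D/def2-SVP//B3LYP-D3(BJ)/def2-SVP in the gas phase. Next stands a reaction energy of -62.6 kcal/mol in electronic energy between the separate, relaxed molecules of the two sides at ωB97X-D/6-311+G(d,p)//B3LYP-D3(BJ)/def2-SVP in the gas phase. The step closes with a reaction energy of -55.3 kcal/mol in electronic energy between the separate, relaxed molecules of the two sides at PBE0-D3(BJ)/def2-TZVP//B3LYP-D3(BJ)/def2-SVP in the gas phase. Outside that comparison, ωB97M-V/def2-TZVP, which benchmarks usually find more accurate, gives this step a barrier of 18.7 kcal/mol and a reaction energy of -55.8 kcal/mol on the same geometries.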